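At the reactant end of the path there are two molecules, each drawn with its own bonds in place, and nothing yet joins them. The reaction as drawn is `[CH:1]#[N+:2][NH-:8].COC(=O)C1=CC(=O)[CH:6]=[CH:4]C1=O>>COC(=O)C1=CC(=O)[C@H:6]2[NH:8][N:2]=[CH:1][C@H:4]2C1=O`. As drawn, from left to right, this step is a 1,3-dipolar cycloaddition of a nitrile imine to an alkene.

The open-chain molecule has three atoms in a row. C1 carries one hydrogen and a triple bond to N2; N2 has the formal plus charge and a single bond to N8; N8 has one hydrogen and the formal minus charge. The other molecule is a six-membered ring with two ketone groups and two carbon-carbon double bonds. One double bond carries the ester group on one of its carbons. The other is C4-C6, with one hydrogen on C4 and one on C6, and each of these two carbons is bonded to a ketone carbon.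

Set the two sides of the arrow against each other and the changes can be read off. Two bonds form: C1-C4 and N8-C6. C4-C6 drops to a single bond. C1-N2 is drawn triple on the left and double on the right. The atoms C1, N2, N8, C6 and C4 end up in one new ring. In the product a five-membered ring shares an edge with the six-membered ring. The double bond with the ester group and both ketone groups are drawn alike on both sides, and the product carries no formal charges.

What follows is electronic energy at B3LYP-D3(BJ)/def2-SVP in the gas phase, with each barrier counted from the complex of the two partners, wherever nothing else is named. The bond orders are of Wiberg's kind, in the IAO basis and the charges are IAO charges. Along the path the bonds change in one stage.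

Look at C1 and C4, then at N8 and C6. The point at 1% of the stretch of the path in which the bonds change has an electronic energy at B3LYP-D3(BJ)/def2-SVP in the gas phase of 2.1 kcal/mol above the complex of the two partners, with 2.72 Å for C1-C4 (bond order 0.06), 2.70 Å for N8-C6 (0.06).

Where does the transition state lie, and what do C1-C4 and N8-C6 look like there? The transition state lies at 33% of the stretch of the path in which the bonds change. The point at 33% of the stretch of the path in which the bonds change has an electronic energy at B3LYP-D3(BJ)/def2-SVP in the gas phase of 5.4 kcal/mol above the complex of the two partners, with 2.28 Å for C1-C4 (bond order 0.25), 2.40 Å for N8-C6 (0.21).

The point at 33% of that stretch is not the path's end: its energy stands 53.9 kcal/mol above the minimum at the product end of the path. The step has a -48.5 kcal/mol reaction energy in electronic energy between the minima at the two ends of the path at B3LYP-D3(BJ)/def2-SVP in the gas phase.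

How high is the climb to the transition state? The calculation gives a 5.4 kcal/mol barrier in electronic energy above the complex of the two partners at B3LYP-D3(BJ)/def2-SVP in the gas phase, next to a 6.4 kcal/mol barrier in electronic energy above the complex of the two partners at ωB97M-V/def2-TZVP//B3LYP-D3(BJ)/def2-SVP in the gas phase.

How far have the two forming bonds come at the transition state? The two forming bonds have made 23% of their change in bond order at the transition state, on average: by that measure (under 40% early, over 60% late) it is early; where it lies on the way, in per cent of the stretch, is another measure.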